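`C[C:2](CCN(C(=O)c1ccccc1)C(=O)c1ccccc1)=[O:3].[RuH2:6]<-1<-2(<-[P](CC[NH:5]2CC[P]1(C(C)C)C(C)C)(C(C)C)C(C)C)<-[C-]#[O+]`

We begin at the metal, where Ru6 carries H6 and a second hydride, with phosphorus and nitrogen donors around them. Let us put the whole step on the board, the ruthenium complex and its ketone partner side by side: `C[C:2](CCN(C(=O)c1ccccc1)C(=O)c1ccccc1)=[O:3].[RuH2:6]<-1<-2(<-[P](CC[NH:5]2CC[P]1(C(C)C)C(C)C)(C(C)C)C(C)C)<-[C-]#[O+]>>C[C@@H:2](CCN(C(=O)c1ccccc1)C(=O)c1ccccc1)[O-:3].[RuH+:6]<-1<-2(<-[NH:5](CC[P]2(C(C)C)C(C)C)CC[P]1(C(C)C)C(C)C)<-[C-]#[O+]`. The neural network potential OrbMol v2 gave energies and coordinates. An arrow in the drawing is a bond whose two electrons come from the ligand. In the starting complex Ru6 holds carbon monoxide and an amine pincer with two diisopropylphosphino arms. N5 sits at the middle of that pincer with H5 on it, and an ethylene link runs from N5 out to each phosphorus. The partner is a methyl ketone: C2 is double-bonded to O3, and its other side carries an ethylene chain ending in a nitrogen with a pair of benzoyl groups. At the start the two drawn molecules make up a single complex. What happens here is the shift of a hydride from a ruthenium pincer complex to a carbonyl group, as far as the ion pair. By the drawing, C2-H6 forms, and Ru6-H6 breaks. In the end drawing C2 carries the former H6, O3 bears a negative charge, and Ru6 bears a positive one, with the second hydride, the carbonyl ligand and the pincer in their places.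

Now the board holds some open questions. How far has H6 travelled toward C2 at the top, and how much of its hold on Ru6 remains? Does H5 stay put, and does O3 find it? What does the climb cost, and where does the finish lie?

Let us take the points in turn, starting with the outer pair. Bond lengths at the start and the end are left out, as too few were checked. Now we look at the saddle itself and follow the travelling hydrogen first. At the top C2-H6 reads 1.59 Å, and Ru6-H6 stands at 1.78 Å at the top. The angle Ru6-H6-C2 is 143° at the top. Next we check the oxygen and the pincer nitrogen. O3-C2 is 1.26 Å at the top, and Ru6-N5 is 2.19 Å at the top. Then we turn to the other hydrogen. At the top O3···H5 measures 1.99 Å, and N5-H5 is 1.03 Å at the top. The angle N5-H5-O3 measures 152° at the top. Moving to the finish, we look again at both hydrogens. At the end H6 still bridges to Ru6, though the drawing shows no bond. H5 stays on N5, and at the end it holds O3 in an ion pair, and its own move was not followed.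

Now we write the energies beside the points. The measure is gas-phase electronic energy, from the starting form; each electronic energy includes a correction from a small network trained on like steps at ωB97M-V/def2-TZVPD. Our climb reaches a saddle point 10.7 kcal/mol above the start. The barrier starts from one arrangement and conformer of the partners, and a lower one may exist. The second minimum sits 5.8 kcal/mol above the first, which leaves 4.9 kcal/mol for the reverse step. OrbMol v2 imitates ωB97M-V in def2-TZVPD. The electronic energies hold no zero-point energy, and a hydrogen moves in this step. Only this step of the cycle was calculated.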